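`C[Si](C)(C)[C:4]1=[CH:2][C@H:3](C)[C:8](=O)[O:1][CH2:6]1`

Reading the drawing: a trimethylsilyl group sits on C4, next to C6 and C2, and a methyl group sits on C3, next to C2 and the carbonyl carbon C8: `C[Si](C)(C)[C:4]1=[CH:2][C@H:3](C)[C:8](=O)[O:1][CH2:6]1>>C[Si](C)(C)[C:4](/[CH:2]=[CH:3]/C)=[CH2:6].O=[C:8]=[O:1]`. As drawn, from left to right, this step is a retro-hetero-Diels-Alder loss of carbon dioxide from a 3,6-dihydro-2-pyranone to a diene. The reactant is a six-membered ring of five carbons and one oxygen. Going round it: C8 is the carbonyl carbon of a ring ester, bonded to O1 and C3, with its second oxygen doubly bonded outside the ring. O1 is the ring oxygen, tied to C8 on one side and to the methylene carbon C6 on the other. C6 bears two hydrogens and links to C4. C4 carries the trimethylsilyl group and shares the ring's carbon-carbon double bond with C2, which bears one hydrogen. C3 stands between C2 and C8; it bears the methyl group and one hydrogen and is the ring's stereocentre. Two single bonds of the ring break: C3-C8 breaks, and C6-O1 breaks. That takes C8 and O1 out of the ring as one unit, with the carbonyl oxygen still on C8. Four further bonds change order: C3-C2 rises to a double bond, C4-C6 rises to a double bond, O1-C8 rises to a double bond, and C2-C4 drops to a single bond. New in the diene: C6 is a methylene end, C4 keeps the trimethylsilyl group, and C3 bears the methyl group and one hydrogen, its double bond drawn trans, with the stereocentre gone. In the other product, C8 is doubly bonded to both its oxygens. Both barriers are electronic energies in the gas phase, counted from the reactant at its lowest located minimum, on geometries from B3LYP-D3(BJ)/def2-SVP. From B3LYP-D3(BJ)/def2-SVP to B3LYP-D3(BJ)/def2-TZVP this step's barrier goes from 39.0 kcal/mol to 36.3 kcal/mol: by -2.7 kcal/mol. Among the 476 steps of its class computed alike the median move is -2.9 kcal/mol; between -3.5 kcal/mol and -2.3 kcal/mol lie eight of ten: this step lies inside that span. What to allow for on a next step of this class computed alike: 0.6 kcal/mol around the barrier at B3LYP-D3(BJ)/def2-SVP with the class's median added, as in eight of ten or more of these steps. For this step too the sum came within the allowance: 36.1 kcal/mol, 0.2 kcal/mol from its barrier at B3LYP-D3(BJ)/def2-TZVP. On the same geometries the more reliable ωB97M-V/def2-TZVP gives this step a barrier of 44.9 kcal/mol.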